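The question is how high the barrier of the step `CC(C)(C)[C:1](=[O:8])/[CH:9]=[CH:4]\[O:6][SiH3:3]>>CC(C)(C)/[C:1]([O:8][SiH3:3])=[CH:9]/[CH:4]=[O:6]` is, and which number the word barrier stands for in each convention.

The bond O8-Si3 has to form and the bond O6-Si3 has to break. Si3 starts on O6, which is bonded to C4, and ends on O8, which is bonded to C1. C9 links C1 and C4, and C1 carries the tert-butyl group. Along this chain, C1-C9 rises to a double bond and C4-O6 rises to a double bond. O8-C1 drops to a single bond and C9-C4 drops to a single bond. The step drawn here, read from left to right, is a 1,5-shift of a silyl group between the two oxygens of a silyl enol ether of a 1,3-dicarbonyl compound.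

Three things are open. How high does the saddle point stand above the reactant? What becomes of that figure when the kind of energy is changed, and from which minimum is it counted? Where does the step end, relative to its start?

For all that comes now, energies are given in electronic energy at ωB97M-V/def2-TZVP//B3LYP-D3(BJ)/def2-SVP in the gas phase, unless something else is named, and a barrier is counted from the reactant at its lowest located minimum. The calculation gives this step a barrier of 4.8 kcal/mol at ωB97M-V/def2-TZVP//B3LYP-D3(BJ)/def2-SVP in the gas phase, in electronic energy, above the reactant at its lowest located minimum.

Zero-point energy is the first term to bring in, and with it the step has a barrier of 4.7 kcal/mol at ωB97M-V/def2-TZVP//B3LYP-D3(BJ)/def2-SVP in the gas phase, in electronic energy with zero-point energy, above the reactant at its lowest located minimum. The barrier, counted from the reactant at its lowest located minimum, moves by 0.1 kcal/mol, which counts as about the same, when electronic energy with zero-point energy takes the place of electronic energy at B3LYP-D3(BJ)/def2-SVP in the gas phase.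

The enthalpy of activation is the difference in heat content between the transition state and the reactant, with vibrational and thermal energy included. For this step the thermal correction leads to a barrier of 4.1 kcal/mol at ωB97M-V/def2-TZVP//B3LYP-D3(BJ)/def2-SVP in the gas phase, in enthalpy, above the reactant at its lowest located minimum. The barrier, counted from the reactant at its lowest located minimum, moves by 0.7 kcal/mol, which counts as about the same, when enthalpy takes the place of electronic energy at B3LYP-D3(BJ)/def2-SVP in the gas phase.

Free energy is the next kind, and here the step has a barrier of 7.4 kcal/mol at ωB97M-V/def2-TZVP//B3LYP-D3(BJ)/def2-SVP in the gas phase, in free energy (harmonic, 1 atm), above the reactant at its lowest located minimum. The barrier, counted from the reactant at its lowest located minimum, rises by 2.6 kcal/mol when free energy (harmonic, 1 atm) takes the place of electronic energy at B3LYP-D3(BJ)/def2-SVP in the gas phase.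

The low modes can be treated in another way, which gives a barrier of 6.1 kcal/mol at ωB97M-V/def2-TZVP//B3LYP-D3(BJ)/def2-SVP in the gas phase, in free energy (low modes after Grimme, 1 atm), above the reactant at its lowest located minimum. The barrier, counted from the reactant at its lowest located minimum, rises by 1.3 kcal/mol when free energy (low modes after Grimme, 1 atm) takes the place of electronic energy at B3LYP-D3(BJ)/def2-SVP in the gas phase.

With the standard state changed, the harmonic treatment comes to a barrier of 7.4 kcal/mol at ωB97M-V/def2-TZVP//B3LYP-D3(BJ)/def2-SVP in the gas phase, in free energy (harmonic, 1 M), above the reactant at its lowest located minimum, and the other treatment comes to a barrier of 6.1 kcal/mol at ωB97M-V/def2-TZVP//B3LYP-D3(BJ)/def2-SVP in the gas phase, in free energy (low modes after Grimme, 1 M), above the reactant at its lowest located minimum.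

From where else can the count begin? The minimum at the reactant end of the path is a starting point of its own, and from it the step has a barrier of 4.8 kcal/mol at ωB97M-V/def2-TZVP//B3LYP-D3(BJ)/def2-SVP in the gas phase, in electronic energy, above the minimum at the reactant end of the path.

Where does the step lead? The step has a 0.0 kcal/mol reaction energy at ωB97M-V/def2-TZVP//B3LYP-D3(BJ)/def2-SVP in the gas phase, in electronic energy, between the minima at the two ends of the path. The step shows a -0.1 kcal/mol reaction energy at B3LYP-D3(BJ)/def2-SVP in the gas phase, in electronic energy, between the minima at the two ends of the path.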